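`CN1[CH2:6][CH:1]=[CH:4][CH2:5]1>>Cn1[cH:6][cH:1][cH:4][cH:5]1.[H][H]`

`COC(=O)O[C:4]1=[CH:1][CH2:6]N(C)[CH2:5]1>>COC(=O)O[c:4]1[cH:1][cH:6]n(C)[cH:5]1.[H][H]`

Read from left to right, both reactions drawn here are of one class: each is a loss of dihydrogen from a five-membered ring (a 1,4-elimination across the ring).

The single change between the two structures stands on C4: the hydrogen member has a hydrogen atom there, the methoxycarbonyloxy member a methoxycarbonyloxy group, attached through an oxygen atom and ending in a methoxy group beyond its carbonyl carbon. The remainder of the two reactants is the same. Each is a five-membered ring of one nitrogen and four carbons, with a methyl group on the nitrogen. The nitrogen is bonded to C6 and C5, and C1 and C4 complete the ring, joined by the double bond C1-C4. C6 carries H6 and a second hydrogen; C5 carries H5 and a second hydrogen. In both reactions H6-H5 forms, while H6-C6 and C5-H5 break. C6-C1 and C4-C5 rise to double bonds, and C1-C4 drops to a single bond. C4, the seat of the changed group, is bonded directly to C5, one of the two carbons that give up a hydrogen, and stands two bonds from C6, the other. The group itself has no bond that forms or breaks. The products are dihydrogen and a pyrrole with a methyl group on nitrogen: with hydrogen on every ring carbon for the hydrogen member, and with the methoxycarbonyloxy group on C4 for the methoxycarbonyloxy member.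

Two barriers that lie 1.0 kcal/mol or less apart count as too close to call; the barriers are told at B3LYP-D3(BJ)/def2-SVP, in the gas phase, all of them; each structure is optimised at B3LYP-D3(BJ)/def2-SVP, and the harmonic frequencies are computed on it at the same level; for either member a barrier is the height above the reactant at its lowest located minimum; for the free energies every molecule counts as an ideal gas at 1 atm and 298.15 K. In electronic energy, the hydrogen member has a barrier of 45.2 kcal/mol and the methoxycarbonyloxy member one of 47.5 kcal/mol: the hydrogen member has the lower one, by 2.3 kcal/mol. The hydrogen member comes to a barrier of 41.3 kcal/mol in free energy, the methoxycarbonyloxy member to one of 43.1 kcal/mol; the gap is 1.8 kcal/mol, and the lower barrier is the hydrogen member's. From electronic energy to free energy the hydrogen member's barrier moves by -3.9 kcal/mol and the methoxycarbonyloxy member's by -4.4 kcal/mol; the gap between the two, counted as the methoxycarbonyloxy member's barrier less the hydrogen member's, changes from +2.3 kcal/mol to +1.8 kcal/mol, by 0.5 kcal/mol. For the 213 pairs counted in this class, which 178 reactions make up, by size, the median move is 4.1 kcal/mol for a barrier and 0.3 kcal/mol for a gap, and eight gaps of ten move by 0.6 kcal/mol or less; of the 60 pairs whose gap is called in electronic energy, the order is kept in free energy by 41, turned round by none and too close to call for 19; this pair is among those counted. When a further pair of the class is taken up, what the gap is in electronic energy serves as the estimate in free energy, and 0.6 kcal/mol is what eight of ten keep within; against a gap's 0.3 kcal/mol, a barrier's own median move is 4.1 kcal/mol: twice as much or more; none of these numbers says how accurate the harmonic treatment is. This pair's gap moves by 0.5 kcal/mol, within the 0.6 kcal/mol that eight of ten keep; and the order stands: the lower barrier is the hydrogen member's in electronic energy and in free energy.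

How often such an estimate holds was counted on some computed cases of the class; for further cases it may hold less often.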